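`c1coc([CH2:1][OH:8])n1.C[N:5]=[CH2:6]`

Bonds to make and break, by label: H1-C6, H8-N5, H1-C1 and O8-H8, on this drawing: `c1coc([CH2:1][OH:8])n1.C[N:5]=[CH2:6]>>c1coc([CH:1]=[O:8])n1.C[NH:5][CH3:6]`. The step drawn here, read from left to right, is an uncatalysed transfer of two hydrogens from an alcohol to an imine.

Left side, the alcohol: a five-membered oxazole ring whose oxygen and nitrogen are both bonded to one ring carbon, and that ring carbon carries C1. C1 holds O8, H1 and one further hydrogen, and H8 sits on O8. Left side, the imine: C6 is a methylene end, double-bonded to N5, and N5 carries a methyl group. Right side, the aldehyde: C1 holds one hydrogen and O8, and O8 has no hydrogen. Right side, the amine, which is dimethylamine: N5 holds the former H8 and two methyl groups, and C6 is the carbon of one of them, with the former H1 as its third hydrogen. Now the hydrogens. H1 passes from C1 to C6: H1-C1 is lost and H1-C6 is a new bond. H8 passes from O8 to N5: O8-H8 is lost and H8-N5 is a new bond. C1-O8 rises to a double bond. C6-N5 drops to a single bond.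

By reaction energy is meant the difference between the separate, relaxed molecules of the two sides; the energies are electronic, in the gas phase; the geometries come from B3LYP-D3(BJ)/def2-SVP and stay the same at both levels. For this step the calculation gives a reaction energy of -3.1 kcal/mol at M06-2X/def2-TZVP and of -4.2 kcal/mol at ωB97M-V/def2-TZVP: the reaction energy shifts by -1.1 kcal/mol. For this class (188 counted steps), shifts run from -1.6 kcal/mol to -0.9 kcal/mol in eight cases of ten, with a median of -1.2 kcal/mol; this step, one of those counted, lies inside that span. As to a further step of the class, the class's rule gives that step's reaction energy at ωB97M-V/def2-TZVP as the one at M06-2X/def2-TZVP less 1.2 kcal/mol, allowing 0.4 kcal/mol (how far that span reaches from its median); the margin tells how well the one level can stand in for the other in this class, not how accurate either is. Applied to this step, the rule turns -3.1 kcal/mol into -4.3 kcal/mol (less 1.2 kcal/mol), where ωB97M-V/def2-TZVP gives -4.2 kcal/mol; the difference, 0.1 kcal/mol, is inside the margin; the rule aside, 1.1 kcal/mol separates the value at M06-2X/def2-TZVP from the value at ωB97M-V/def2-TZVP.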